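`n1(C)c2cnc(cc2c[c:2]1[C:3]([N:6]1[CH2:1]c2c(cc(CN(C)C)cc2)C[CH2:4]1)=[O:5])-c1ccccc1`

Both sides of this step carry the same skeleton: a benzene ring fused to a six-membered ring that holds N6, a dimethylaminomethyl arm on that benzene ring, and a carbonyl at C3 leading to a methylated pyrrole fused to a pyridine that bears a phenyl group. Here is the molecule: `n1(C)c2cnc(cc2c[c:2]1[C:3]([N:6]1[CH2:1]c2c(cc(CN(C)C)cc2)C[CH2:4]1)=[O:5])-c1ccccc1`

The step is a turn about the bond from carbon to nitrogen of a tertiary amide. C3 carries O5 and C2, while N6 carries C4 and C1 inside its ring. The neural network potential OrbMol v2 yielded coordinates and energies.

The forecaster began at the axis and read C3-N6 as a true amide link, with the electrons of the nitrogen feeding the carbonyl, and judged that turning it would break that overlap, leaving N6 pyramidal at the saddle and the axis stretched toward a single bond. It then listed what ought to bring the barrier below that of a plain dialkyl amide: the electron-rich pyrrole at C2 competed with N6 for the carbonyl, the methyl on the pyrrole nitrogen crowded the carbonyl and strained the ground state in a way the saddle partly relieved, and the gas phase offered no surroundings to support a polar ground state. It granted that the same methyl turned the pyrrole out of plane and limited its donation somewhat. The ring holding C1 and C4 tied the nitrogen substituents back, and the forecaster took them to be small, with only a mild clash at the saddle. C1 was benzylic and C4 homobenzylic, about equal in bulk, which led it to call the two rotamers almost equal in energy. The remote dimethylaminomethyl and phenyl groups were given little say unless they folded in weakly. On those grounds it committed to a figure for the barrier and another for the axis at the saddle.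

Numbers mean gas-phase electronic energy, counted from the first minimum. The turn costs a 15.2 kcal/mol barrier. The path started from a single initial conformer. The guess for the barrier, 14.0 kcal/mol, ended up 1.2 kcal/mol too low. End minus start is 0.9 kcal/mol, too little to call one the lower.

C3-N6 passes from 1.36 Å through 1.43 Å at the top to 1.36 Å. On the axis at the transition state the forecaster gave 1.45 Å, which is 0.02 Å too long. The potential was built to copy ωB97M-V/def2-TZVPD. Now turn from the bond to what hangs on it. C3-O5 goes from 1.22 Å through 1.21 Å at the top to 1.22 Å. C3-C2 goes from 1.49 Å through 1.47 Å at the top to 1.49 Å. At the outset the sum of the three bond angles at N6 is 357°, at the top about 335°, at the finish 358°.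

The ring carbons trace the turn. The torsion angle O5-C3-N6-C4 moves from about 0° through 61° at the top to about 160°. At the outset the dihedral angle O5-C3-N6-C1 is about -160°, at the top -66°, at the finish about 0°. At the top C4 and C1 straddle the carbonyl plane and lean toward O5. C4 and C1 trade places: C4 is on the side of O5 at the outset, C1 at the finish. The group joined through C3-C2 turns as well. Only one of the two ways over the top was computed.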